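`CO[C-:5]([CH:2]=[CH2:6])[N+:7]#[C:4]C>>CO[C:5]1=[CH:2][CH2:6][C:4](C)=[N:7]1`

`C[C:4]#[N+:7][C-:5](c1ccoc1)[CH:2]=[CH2:6]>>C[C:4]1=[N:7][C:5](c2ccoc2)=[CH:2][CH2:6]1`

One class holds both reactions shown: taken from left to right as drawn, either one is a 1,5-electrocyclisation of a C-vinyl nitrile ylide.

One thing separates the two drawings: the group on C5, which is a methoxy group in the methoxy member and a 3-furyl group in the 3-furyl member. In the methoxy member an oxygen joins that group to C5; in the 3-furyl member a ring carbon of the furan does. On the left-hand side of each reaction stands an open chain with a vinyl group on C5: C5 carries the formal negative charge, N7 the formal positive charge, and C4 is triply bonded to N7. On the right-hand side stands a neutral five-membered ring of C5, C2, C6, C4 and N7. The drawn change is the same for both members. The new bond C4-C6 forms and closes the ring. C2-C6 drops to a single bond, and C5-C2 rises to a double bond. C4-N7 is drawn as a double bond on the right-hand side and as a triple bond on the left. Both formal charges are gone. The changed group sits directly on C5, an atom whose bonds change, on both sides of each reaction. C4 is reached from C5 through N7, and C6 through C2.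

Neither the kind of energy nor the medium changes: each number is an electronic reaction energy in the gas phase; which member has the lower, that is the more negative, reaction energy is said only for differences above 1.0 kcal/mol; either member's reaction energy is a difference between the reactant and the product, each at its lowest located minimum: right-hand side less left-hand side; the same structures, those optimised at B3LYP-D3(BJ)/def2-SVP, are used at both levels.

The reaction energies at B3LYP/def2-SVP are -44.9 kcal/mol (the methoxy member) and -43.3 kcal/mol (the 3-furyl member): a difference of 1.6 kcal/mol, and the methoxy member lies lower.

At B3LYP-D3(BJ)/def2-SVP, -45.8 kcal/mol is computed as the reaction energy of the methoxy member, -43.8 kcal/mol as that of the 3-furyl member: a difference of 2.0 kcal/mol, and the methoxy member lies lower.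

The 3-furyl member's reaction energy less the methoxy member's equals the energy of an exchange on paper, in which the 3-furyl member's reaction runs forwards and the methoxy member's backwards.

Between B3LYP/def2-SVP and B3LYP-D3(BJ)/def2-SVP the shifts in reaction energy are -0.9 kcal/mol for the methoxy member, -0.5 kcal/mol for the 3-furyl member; with its sign, the difference is +1.6 kcal/mol before and +2.0 kcal/mol after the change, 0.4 kcal/mol apart.

From 108 reactions of this class 121 pairs were formed and counted: one reaction energy shifts by 0.9 kcal/mol and a pair's difference by 0.5 kcal/mol (median sizes); in eight pairs out of ten the difference changes by 0.9 kcal/mol at most; a lower member is named at B3LYP/def2-SVP in 87 pairs; at B3LYP-D3(BJ)/def2-SVP that member stays lower in 78, gives way in none, and the call is too close in 9; the pairs counted for the class include this pair.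

Looking ahead to the next pair of this class, estimate the difference at B3LYP-D3(BJ)/def2-SVP by the one at B3LYP/def2-SVP; eight times out of ten the two lie within 0.9 kcal/mol; in 78 of the 87 ranked pairs the lower member stays the same; single reaction energies are shifted more, but less than twice as much: 0.9 kcal/mol against 0.5 kcal/mol in the median; what is measured is the change of level, not the error of either level.

Carried over unchanged, this pair's difference would be off by 0.4 kcal/mol, within the 0.9 kcal/mol allowed; the ranking is the same both times: the methoxy member lies lower at B3LYP/def2-SVP and at B3LYP-D3(BJ)/def2-SVP.

How often such an estimate holds was counted on some computed cases of the class; for further cases it may hold less often.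

B3LYP-D3(BJ)/def2-SVP puts the reaction energies too high: on the same geometries ωB97M-V/def2-TZVP gives -54.4 kcal/mol for the methoxy member and -53.1 kcal/mol for the 3-furyl member.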